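`C[C:3]([CH3:8])=[CH:9][CH-:5][N+:2]#[C:6]CC#N`

H8-C6 to make and H8-C8 to break: where do you find them in `C[C:3]([CH3:8])=[CH:9][CH-:5][N+:2]#[C:6]CC#N>>C[C:3](=[CH2:8])/[CH:9]=[CH:5]\[N:2]=[CH:6]\CC#N`? The step drawn here, read from left to right, is a [1,6] shift of hydrogen from a methyl group, cis to the dipole on the far carbon of the vinyl group, to the nitrile carbon of a C-vinyl nitrile ylide, giving a 2-azatriene.

Start with the reactant. What sits at its charged centre? C5 carries the formal negative charge and one hydrogen, N2 carries the formal positive charge, and N2 is triply bonded to C6. C6 bears a cyanomethyl group, and this carbon is where H8 arrives. On the other side, C5 is joined to C9, a vinyl carbon with one hydrogen, and C9 is double-bonded to C3. C3 bears two methyl groups, and you want the one built on C8, which holds H8.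

And the product? You get `[CH2:8]=[C:3](C)/[CH:9]=[CH:5]\[N:2]=[CH:6]\CC#N`, a neutral molecule. C8-C3 rises to a double bond and gives a methylene end at C8. C9-C5 rises to a double bond, and C3-C9 drops to a single bond. C6 now bears the former H8 and the cyanomethyl group, with a double bond to N2.

Both barriers are electronic energies in the gas phase, counted from the reactant at its lowest located minimum, on geometries from B3LYP-D3(BJ)/def2-SVP. Between B3LYP/def2-SVP and B3LYP-D3(BJ)/def2-SVP this step's barrier moves by -3.3 kcal/mol: from 18.3 kcal/mol to 15.0 kcal/mol. The median move among 166 steps of its class computed alike is -1.9 kcal/mol; the middle eight tenths reach from -3.2 kcal/mol to -0.7 kcal/mol: this step lies under the lower end of that span. Take the barrier at B3LYP/def2-SVP of a next step computed alike and add the median of its class; the barrier at B3LYP-D3(BJ)/def2-SVP should lie within 1.3 kcal/mol of that: no fewer than eight of ten counted steps lay within the allowance. This step's own barriers, 18.3 kcal/mol at B3LYP/def2-SVP and 15.0 kcal/mol at B3LYP-D3(BJ)/def2-SVP, differ by 3.3 kcal/mol; the sum comes to 16.4 kcal/mol with the median, 1.4 kcal/mol away: outside the allowance. The 166 steps counted include this step.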